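`CC[C:9](=[CH2:6])[CH2:4][O:7][C:8](SC)=[S:1]`

What does this compound turn into, and which bonds change on the way?

Start with what is drawn around the reacting atoms, an ethyl group on C9 and a methylthio group on C8: `CC[C:9](=[CH2:6])[CH2:4][O:7][C:8](SC)=[S:1]>>CC[C:9]([CH2:6][S:1][C:8](SC)=[O:7])=[CH2:4]`. As drawn, from left to right, this step is a [3,3] rearrangement of an O-allylic thiono compound to the S-allylic thiolo compound, drawn as one step.

The reactant, `[CH2:6]=[C:9](CC)[CH2:4][O:7][C:8](=[S:1])SC`, is a single neutral molecule built from two parts joined at O7. One part is the thiocarbonyl unit, where C8 bears a double bond to S1. The other part is a three-carbon allylic chain: C4 is a methylene carbon bonded to O7, C9 is the middle carbon, and C6 is the methylene carbon at the free end of the C9-C6 double bond. Each of the two methylene carbons bears only its two hydrogens beyond the bonds named here. The product, `[CH2:4]=[C:9](CC)[CH2:6][S:1][C:8](=[O:7])SC`, is also a single neutral molecule, an isomer of the reactant, in which the carbonyl unit is joined to the allylic chain through sulfur. On the product side, S1-C6 is the new bond, and O7-C4 is gone. In the same step, C8-O7 rises to a double bond and S1-C8 drops to a single bond. Along the chain, C4-C9 rises to a double bond and C9-C6 drops to a single bond.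

The geometries, the harmonic frequencies and the energies all come from one level, B3LYP-D3(BJ)/def2-SVP in the gas phase; the two reaction energies told here are taken between the reactant and the product, each at its lowest located minimum, as the product side's energy less the reactant side's; in this class one molecule becomes another; 298.15 K, every species an ideal gas at 1 atm. This step has an electronic reaction energy of -18.1 kcal/mol; in free energy it stands at -19.5 kcal/mol: a correction of -1.4 kcal/mol. By itself the entropy term is -1.0 kcal/mol: no molecule is gained or lost, so little free motion is traded for vibration or back; the rest of the correction, -0.4 kcal/mol, is zero-point energy and thermal enthalpy. Over 14,077 computed steps of every class in which one molecule becomes another (up to 26 non-hydrogen atoms), the median correction is 0.0 kcal/mol, four in five from -1.7 kcal/mol to +2.8 kcal/mol; without a class to go by, the estimate is the electronic reaction energy itself, give or take 2.8 kcal/mol. Within the class, over 344 counted steps, the correction has its median at -1.0 kcal/mol; -1.8 kcal/mol to -0.2 kcal/mol holds four of five; this step's own correction lies inside that range. To estimate the reaction energy in free energy of a further step of this class, take 1.0 kcal/mol off its electronic reaction energy and allow 0.8 kcal/mol, that range's farthest reach from its median; the margins told here describe the correction's spread, not the reaction energy's accuracy. This step by the coarser rule: -18.1 kcal/mol unchanged, against -19.5 kcal/mol from the calculation, a gap of 1.4 kcal/mol, inside that rule's margin of 2.8 kcal/mol. Worked with the class's median, -18.1 kcal/mol less 1.0 kcal/mol comes to -19.1 kcal/mol, 0.4 kcal/mol from the computed -19.5 kcal/mol, inside the class's margin of 0.8 kcal/mol; the nearer estimate is the class's.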